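Reading `Br[C:7]#[N+:6][O-:3].C[C:8](c1ccc(Cl)cc1)=[CH2:4]>>C[C@:8]1(c2ccc(Cl)cc2)[C:7](Br)=[N:6][O:3][CH2:4]1`, the bonds I have to make are C7-C8 and O3-C4. C7 carries the bromine, and C8 carries the methyl group and the chlorophenyl ring. C8-C4 drops to a single bond, and C7-N6 drops from a triple to a double bond. The product ring runs through C8, C7, N6, O3 and C4, five atoms in all. The step drawn here, read from left to right, is a 1,3-dipolar cycloaddition of a nitrile oxide to an alkene.

The saddle point and the minima on both sides were optimised at B3LYP-D3(BJ)/def2-SVP, and at the saddle point the reacting atoms form a ring of five atoms. Every other level named here is a single point on those geometries. Anyone planning this reaction has three questions. How high is the barrier? How much energy does the whole step release? And how far do those two numbers differ from level to level?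

Unless something else is named, an energy here is an electronic energy at B3LYP-D3(BJ)/def2-SVP in the gas phase and a barrier is counted from the separated molecules. For the climb, the calculation has a barrier of 5.9 kcal/mol above the separated molecules, in electronic energy at B3LYP-D3(BJ)/def2-SVP in the gas phase. The whole step comes to a -47.3 kcal/mol reaction energy between the separate, relaxed molecules of the two sides, in electronic energy at B3LYP-D3(BJ)/def2-SVP in the gas phase.

What does the barrier come to with the dispersion term dropped from the energy? That single point carries a barrier of 15.4 kcal/mol above the separated molecules, in electronic energy at B3LYP/def2-SVP//B3LYP-D3(BJ)/def2-SVP in the gas phase. For the whole step, the entry is a -38.4 kcal/mol reaction energy between the separate, relaxed molecules of the two sides, in electronic energy at B3LYP/def2-SVP//B3LYP-D3(BJ)/def2-SVP in the gas phase. At B3LYP-D3(BJ)/def2-SVP, in electronic energy, the D3(BJ) dispersion term lowers the barrier, counted from the separated molecules, by 9.5 kcal/mol.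

Now the basis set is swapped. The climb there is a barrier of 3.3 kcal/mol above the separated molecules, in electronic energy at B3LYP-D3(BJ)/6-31G(d)//B3LYP-D3(BJ)/def2-SVP in the gas phase. The whole step stands at a -52.7 kcal/mol reaction energy between the separate, relaxed molecules of the two sides, in electronic energy at B3LYP-D3(BJ)/6-31G(d)//B3LYP-D3(BJ)/def2-SVP in the gas phase. From B3LYP-D3(BJ)/def2-SVP to B3LYP-D3(BJ)/6-31G(d)//B3LYP-D3(BJ)/def2-SVP the barrier, counted from the separated molecules, falls by 2.6 kcal/mol; both barriers are in electronic energy in the gas phase.

Keeping that basis set, I turn to the next name. This single point carries a barrier of 9.9 kcal/mol above the separated molecules, in electronic energy at M06-2X/6-31G(d)//B3LYP-D3(BJ)/def2-SVP in the gas phase. The whole step reads as a -58.9 kcal/mol reaction energy between the separate, relaxed molecules of the two sides, in electronic energy at M06-2X/6-31G(d)//B3LYP-D3(BJ)/def2-SVP in the gas phase. From B3LYP-D3(BJ)/def2-SVP to M06-2X/6-31G(d)//B3LYP-D3(BJ)/def2-SVP the barrier, counted from the separated molecules, rises by 4.0 kcal/mol; both barriers are in electronic energy in the gas phase.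

The basis set is then swapped again. Here the climb is a barrier of 14.4 kcal/mol above the separated molecules, in electronic energy at M06-2X/def2-TZVP//B3LYP-D3(BJ)/def2-SVP in the gas phase. For the whole step there is a -50.7 kcal/mol reaction energy between the separate, relaxed molecules of the two sides, in electronic energy at M06-2X/def2-TZVP//B3LYP-D3(BJ)/def2-SVP in the gas phase. From B3LYP-D3(BJ)/def2-SVP to M06-2X/def2-TZVP//B3LYP-D3(BJ)/def2-SVP the barrier, counted from the separated molecules, rises by 8.5 kcal/mol; both barriers are in electronic energy in the gas phase.

One name remains. Its single point carries a barrier of 13.5 kcal/mol above the separated molecules, in electronic energy at ωB97X-D/def2-TZVP//B3LYP-D3(BJ)/def2-SVP in the gas phase. The whole step stands at a -49.3 kcal/mol reaction energy between the separate, relaxed molecules of the two sides, in electronic energy at ωB97X-D/def2-TZVP//B3LYP-D3(BJ)/def2-SVP in the gas phase. From B3LYP-D3(BJ)/def2-SVP to ωB97X-D/def2-TZVP//B3LYP-D3(BJ)/def2-SVP the barrier, counted from the separated molecules, rises by 7.6 kcal/mol; both barriers are in electronic energy in the gas phase.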